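Look with me at the reactant, `C=[C:4]([C:8](C)=O)/[C:6](C)=[C:5](/C)N`, and see what sits on the reacting atoms. C4 carries a terminal methylene group and the acetyl carbon C8, which bears its own methyl group and the carbonyl oxygen. C4 is joined to C6, which has a methyl group, and C6 is drawn with a double bond to C5. On C5 you find a methyl group and the amino group.

Now look at the product, `C=[C:4]=[C:6](C)[C:5](C)(N)[C:8](C)=O`. Where has the acetyl group gone? It sits on C5. So C8-C4 breaks and C8-C5 forms. What happens to the carbons in between? C4-C6 rises to a double bond, and C6-C5 drops to a single bond. C4 now holds two double bonds, one to the methylene end and one to C6. C5 now holds four single bonds.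

How do the reacting atoms stand at the saddle point? C8, C4, C6 and C5 form a ring of four atoms there. The saddle point and the minima on both sides of it were optimised at B3LYP-D3(BJ)/def2-SVP, and every other level is a single point on those geometries.

Here are the questions you need to carry with you. How high is the barrier for moving an acetyl group this way? What does the dispersion term do to it? How does the number differ when you go from the level of the geometries to another level?

You need a convention for the energies: what follows is electronic energy at B3LYP-D3(BJ)/def2-SVP in the gas phase wherever nothing else is named, with each barrier counted from the minimum at the reactant end of the path.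

Take the dispersion term to begin with: at B3LYP-D3(BJ)/def2-SVP, in electronic energy, the D3(BJ) dispersion term lowers the barrier, counted from the minimum at the reactant end of the path, by 1.7 kcal/mol.

Next comes the level with another name in both parts: in electronic energy in the gas phase, the change from B3LYP-D3(BJ)/def2-SVP to ωB97M-V/def2-TZVP//B3LYP-D3(BJ)/def2-SVP raises the barrier, counted from the minimum at the reactant end of the path, by 4.2 kcal/mol.

And the barriers themselves? Written out for this one saddle point, on the geometries optimised at B3LYP-D3(BJ)/def2-SVP, the saddle point's and those of the minima on both sides, the barrier in electronic energy above the minimum at the reactant end of the path in the gas phase comes to 71.8 kcal/mol at B3LYP-D3(BJ)/def2-SVP, 73.5 kcal/mol at B3LYP/def2-SVP and 76.0 kcal/mol at ωB97M-V/def2-TZVP.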